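A: Take the step as drawn: `C(=C)COn1c2c(n[c:3]1[CH:7]=[CH2:9])ccc(c2)OC.C[C:6](C)C>>C[C:6](C)(C)[CH2:9][CH:7][c:3]1n(c2cc(ccc2n1)OC)OCC=C`. The forecaster reasoned that the tert-butyl radical would attack the unsubstituted terminus C9 and leave the unpaired electron on C7 beside the ring.

B: The drawing shows an addition of a carbon radical at the unsubstituted end of a vinyl arene. What did the forecaster make of the energy?

A: The forecaster argued that the new sigma bond should outweigh the loss of the pi bond. It reasoned that the radical at C7 would spread into the ring, much like a benzylic radical. It concluded that the step should be strongly exothermic and the transition state early.

B: Did polar effects enter?

A: The forecaster pictured the tert-butyl radical as an electron-rich nucleophile and the ring as a group that would pull electron density from the alkene. It reasoned that charge transfer from the radical to the substrate should stabilize the transition state.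

B: How did that become a barrier?

A: The forecaster reasoned that dispersion would hold the radical against the large aromatic substrate. It reasoned that part of that contact would have to be given up at the reacting geometry, which would add to the barrier.

B: And the forming bond?

A: The forecaster inferred from the early transition state that C9-C6 should stay long.

B: Now to the calculation. What is the barrier?

A: For the energies, barriers start from the complex of the two partners, as gas-phase electronic energy. The origin of both geometries and energies is OrbMol v2, which is a neural network potential. This step shows a 4.9 kcal/mol barrier; the blind guess of 6.0 kcal/mol for the barrier came out 1.1 kcal/mol too high. Just one starting conformer and arrangement of the partners was followed.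

B: What is the energy balance of the step?

A: The calculation puts it at a -29.5 kcal/mol reaction energy from the first minimum to the last.

B: Which bonds should we watch?

A: As drawn, C9-C6 forms and C7-C9 becomes a single bond. The drawing leaves C3-C7 single on both sides, so only its lengths can speak for it.

B: What are the lengths on either side?

A: The computed structures have C7-C9 at 1.33 Å at the path's reactant end and C3-C7 at 1.46 Å at the path's reactant end. Opposite them stand C7-C9 at 1.49 Å at the path's product end, C3-C7 at 1.39 Å at the end of the path and C9-C6 at 1.55 Å at the path's product end.

B: And at the saddle point?

A: There the geometry has C7-C9 of length 1.35 Å at the transition state and C3-C7 at 1.45 Å at the saddle point.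

B: What about the bond being made?

A: The optimised structure has C9-C6 measuring 2.38 Å at the transition state; the forecast of 2.35 Å for C9-C6 was 0.03 Å too short. The potential imitates ωB97M-V/def2-TZVPD.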